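The question is which bonds change between the labelled atoms in `O=C1CC[N+:7](=[CH2:9])[N-:5]1.CC(=O)OCC[C:6]#[CH:3]>>CC(=O)OCC[C:6]1=[CH:3][N:5]2C(=O)CC[N:7]2[CH2:9]1`, and what the calculation gives for the barrier of this step. C9-C6 and N5-C3 have to be made, and no bond has to be broken outright; C9-N7 drops to a single bond, and C6-C3 goes from a triple bond to a double bond. As drawn, from left to right, this step is a 1,3-dipolar cycloaddition of an azomethine imine to an alkyne. The azomethine imine, `[CH2:9]=[N+:7]1CCC(=O)[N-:5]1`, is built on a five-membered ring of two adjacent nitrogens, a carbonyl carbon and two methylene carbons. N7 carries the formal positive charge and, outside the ring, a double bond to the methylene carbon C9. N5, its ring neighbour, carries the formal negative charge and is also bonded to the carbonyl carbon. The partner, `[CH:3]#[C:6]CCOC(C)=O`, is a terminal alkyne: C3 bears one hydrogen, and C6 bears a two-carbon chain that ends at the oxygen of an acetate ester. New in the product, `CC(=O)OCC[C:6]1=[CH:3][N:5]2C(=O)CC[N:7]2[CH2:9]1`, is a second five-membered ring, made up of N5, N7, C9, C6 and C3, which shares both nitrogens with the original ring. C6 now bears the chain, C9 and a double bond to C3, while C3 bears N5 and its hydrogen, and C9 is a ring methylene between N7 and C6. Both formal charges are gone. Barriers from the separated molecules, in electronic energy, in the gas phase, on geometries optimised at B3LYP-D3(BJ)/def2-SVP. -8.7 kcal/mol: by so much this step's barrier moves from B3LYP/def2-SVP, 13.8 kcal/mol, to B3LYP-D3(BJ)/def2-SVP, 5.1 kcal/mol. Computed alike, 392 steps of its class show a median move of -8.6 kcal/mol; eight of ten are found in the span from -10.1 kcal/mol to -7.3 kcal/mol: this step lies inside that span. The barrier at B3LYP/def2-SVP with the class's median added came within 1.5 kcal/mol of the barrier at B3LYP-D3(BJ)/def2-SVP in eight of ten or more of these steps: allow for as much on a next step of the class. Taken as it is, this step's barrier at B3LYP/def2-SVP misses the one at B3LYP-D3(BJ)/def2-SVP by 8.7 kcal/mol; the sum with the median is 5.2 kcal/mol, 0.1 kcal/mol the distance left: within the allowance. This step is one of the 392 steps counted.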